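`[H]/[O+]=[CH:5]/[NH:6][O-:8].[H][H]`

Notes to self on the dihydrogen addition, written so I can rebuild the path later from the structures alone.

Start with the ring in which the bonds change. It has five atoms: C5, N6, O8, Ha and Hb. Three of them, C5, N6 and O8, belong to `[H]/[O+]=[CH:5]/[NH:6][O-:8]`, where they are joined in a row. The other two are the atoms of `[H][H]`. As drawn, O8 carries a formal negative charge. C5 is double bonded to an oxygen that bears a hydrogen and a formal positive charge. Overall the molecule is neutral. The product is `O[CH2:5][NH:6][OH:8]`, drawn free of formal charges.

Bookkeeping from the drawings: O8-Ha forms, C5-Hb forms, and Hb-Ha breaks. So the hydrogen molecule is split across the two ends of the three-atom row, one atom going to oxygen and one to carbon. The oxygen outside the ring ends up as a plain hydroxyl group on C5.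

Questions to carry along the path. Where do the three distances stand at the reactant end of the stretch? How high is the barrier? Where on the path does the transition state lie? Do the bonds change in one go or in separate phases? How far has the cleavage of the hydrogen molecule come at the top, set against the new bond to oxygen? And what do the atoms look like at the product end?

Two conventions, so the numbers make sense when I reread this. On bond orders, the bond orders are of Wiberg's kind, in the IAO basis. On energies, unless something else is named, an energy here is an electronic energy at B3LYP-D3(BJ)/def2-SVP in the gas phase, and a barrier is counted from the complex of the two partners.

Reactant end. The things to look at are the two contacts from the hydrogen molecule to O8 and to C5, and the bond inside the hydrogen molecule itself. The calculation finds that at 3% of the stretch of the path in which the bonds change the electronic energy at B3LYP-D3(BJ)/def2-SVP in the gas phase is 8.4 kcal/mol above the complex of the two partners, with O8-Ha at 1.86 Å (bond order 0.08), C5-Hb at 2.34 Å (0.04), Hb-Ha at 0.81 Å (0.91).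

Next, the top of the profile. For its height the calculation gives a barrier of 24.6 kcal/mol in electronic energy above the complex of the two partners at B3LYP-D3(BJ)/def2-SVP in the gas phase. On the same geometry, the second method yields a barrier of 26.4 kcal/mol in electronic energy above the complex of the two partners at ωB97M-V/def2-TZVP//B3LYP-D3(BJ)/def2-SVP in the gas phase.

Where is that top? According to the calculation, the transition state comes at 57% of the stretch of the path in which the bonds change. As for its character, judged by how far the bond changes have come, the transition state is central.

Now the question of phases. The calculation finds that along the path the bonds change in one stage. For each bond I also want the place where its change is midway. The calculation says that Hb-Ha is half changed at 59% of the stretch of the path in which the bonds change, and that O8-Ha is half changed at 60% of that stretch. For the bond to carbon, C5-Hb is half changed at 67% of that stretch.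

For the comparison at the saddle point between the bond that is given up and the new one to oxygen, the calculation finds that Hb-Ha and O8-Ha are about equally far along at the transition state.

Product end. Look again at the same three distances, now asking what remains between the two hydrogen atoms and how the bonds to O8 and C5 stand. Here the calculation finds that at 97% of the stretch of the path in which the bonds change the electronic energy at B3LYP-D3(BJ)/def2-SVP in the gas phase is -9.4 kcal/mol above the complex of the two partners, with O8-Ha at 0.99 Å (bond order 0.82), C5-Hb at 1.27 Å (0.84), Hb-Ha at 1.59 Å (0.05).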